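Start with what the drawing of `C/[N:2]=[N+:4](\C)[N-:6]C(=O)CC#N` shows: N2 and N4 each carry a methyl group, and N6, the atom with the formal negative charge, carries an acyl group that ends in a cyano group. Its partner is either `[CH:3]#[C:9]C(F)F` or `[CH:3]#[C:9]C(F)(F)F`, an alkyne with a bare hydrogen on C3 and a fluorinated group on C9. Two bonds must form, N2-C3 and N6-C9, and they close a five-membered ring. The members differ only at C9: the difluoromethyl member has a group with two fluorines and one hydrogen, the trifluoromethyl member a group with three fluorines. So the change sits on an atom that gains a bond. What has to be known is what one extra fluorine does to the barrier.

The forecaster reasoned that the negatively charged end of the dipole would feed electrons into the empty orbital of the alkyne. It reasoned that a third fluorine would pull that orbital down and strengthen the interaction. It judged that the added size of the group should weigh less than that electronic pull. It expected the trifluoromethyl member to have the lower barrier and put a figure on the gap.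

Now the energies. The level is ωB97M-V/def2-TZVP//B3LYP-D3(BJ)/def2-SVP in the gas phase and the energies are given in electronic energy, unless something else is named; a barrier is counted from the separated molecules. The blind forecast that the trifluoromethyl member would have the lower barrier does not hold: the barrier in electronic energy above the separated molecules at ωB97M-V/def2-TZVP//B3LYP-D3(BJ)/def2-SVP in the gas phase for the difluoromethyl member, 7.8 kcal/mol, is lower than that for the trifluoromethyl member, 10.4 kcal/mol. From one member to the other, the barrier in electronic energy above the separated molecules at ωB97M-V/def2-TZVP//B3LYP-D3(BJ)/def2-SVP in the gas phase of the difluoromethyl member lies 2.6 kcal/mol below that of the trifluoromethyl member. As for the size of that difference, the blind forecast of 1.5 kcal/mol for the gap by which the trifluoromethyl member would lie below the other, both barriers taken in electronic energy above the separated molecules at ωB97M-V/def2-TZVP//B3LYP-D3(BJ)/def2-SVP in the gas phase, came out 4.1 kcal/mol too large.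

Next come the two transition states. Charges are IAO charges and bond orders are Wiberg bond orders in the IAO basis, at B3LYP-D3(BJ)/def2-SVP. Does either forming bond stand apart from its partner in either member? At the transition state of the trifluoromethyl member, N2-C3 and N6-C9 are about equally far along, and N2-C3 and N6-C9 are about equally far along at the transition state of the difluoromethyl member. Where on the path do these saddle points lie? The transition state is early in both members. What else can be set side by side there? The two members are about the same in the mean share of their change in bond order that the two forming bonds have made, the charge on N2, the charge on N6, the charge on C3 and the synchronicity, all at the transition state.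

That leaves C9, the atom that bears the changed group. The charge on C9 at the transition state of the difluoromethyl member, -0.05 e, is more positive than that at the transition state of the trifluoromethyl member, -0.09 e.

Where does the step end? The products are `CN1C=C(C(F)F)N(C(=O)CC#N)N1C` and `CN1C=C(C(F)(F)F)N(C(=O)CC#N)N1C`. The reaction energy in electronic energy between the separate, relaxed molecules of the two sides at ωB97M-V/def2-TZVP//B3LYP-D3(BJ)/def2-SVP in the gas phase for the trifluoromethyl member, -62.8 kcal/mol, is higher than that for the difluoromethyl member, -64.9 kcal/mol.

One check remains: how much hangs on the method? The barrier in electronic energy above the separated molecules at B3LYP-D3(BJ)/def2-SVP in the gas phase for the trifluoromethyl member, 5.1 kcal/mol, is higher than that for the difluoromethyl member, 2.0 kcal/mol.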